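Student: How high is the barrier for opening `[H]/N=C1\CCC1=O` to `[H]/N=C\CC=C=O`, and what does the transition state look like?

Let us begin with what a forecaster had to work with. It saw the two structures, the named atoms, the bonds that change, and the level and medium of the calculation; it saw no energy and no length. The labelled reaction is `[H]/N=[C:4]1\C[CH2:3][C:8]1=O>>[H]/N=[CH:4]\C[CH:3]=[C:8]=O`. The reactant is a ring of four carbon atoms, with an imine at C4 and a carbonyl group at C8, and these two carbons are neighbours. The ring bond C8-C4 breaks. H3 leaves C3, so C3-H3 breaks, and the new bond C4-H3 forms. C3-C8 rises to a double bond, which turns C8 into the middle carbon of a ketene, and C4 becomes the carbon of an aldimine. The reacting atoms H3, C3, C8 and C4 form a ring of four atoms at the saddle point.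

Now the reasoning from the structures alone. The forecaster reasoned that H3 travels between two carbons that are both attached to C8, so the shift would have to pass through a tight arrangement. It thought that such a constrained hydrogen shift should be costly. The forecaster argued that the nitrogen and the oxygen would help to take up the reorganising electrons, but it still expected a high barrier. The hydrogen was expected to sit roughly midway between C3 and C4, with C3-H3 stretched yet still holding. For C8-C4 the forecaster pictured a clear elongation, since it thought that the imine and carbonyl groups would stabilise the separating ends. With both events partway through, the saddle point should in the forecaster's view be central.

We turn to the optimised saddle point, and take the hydrogen's old bond as the starting question. The stretch begins from C3-H3 at 1.10 Å at the reactant end of the path and reaches C3-H3 at 1.69 Å at the transition state. The forecast of 1.42 Å for C3-H3 was 0.27 Å too short. On the acceptor side the geometry has C4-H3 at 1.60 Å. The ring bond comes next: the structures give C8-C4 at 1.54 Å at the reactant end of the path and C8-C4 at 1.78 Å at the transition state. On this length, the forecast of 2.12 Å for C8-C4 was 0.34 Å too long.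

Lengths alone do not tell how far each bond has changed, and for that a convention is needed: by bond order is meant the Wiberg bond order in the IAO basis, by charge the IAO charge. For the hydrogen's two bonds, C3-H3 has covered 75% of the way to its product bond order at the transition state, while C4-H3 has covered 19% of the way to its product bond order. For the ring bond, C8-C4 has covered 41% of the way to its product bond order. Averaged, the three forming and breaking bonds have made 45% of their change in bond order on average. As to where the saddle point lies, the blind forecast that the transition state would be central holds: this is a central transition state.

What moves at the top of the path is seen in a single imaginary frequency of 1152i cm-1. Within that mode, C4-H3 makes up 58% of the stretching of the three forming and breaking bonds in the imaginary mode, and C3-H3 makes up 40% of the stretching of the three forming and breaking bonds in the imaginary mode.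

That leaves your question about the height. One convention for the energies: unless something else is named, an energy here is an electronic energy at B3LYP-D3(BJ)/def2-SVP in the gas phase, and a barrier is counted from the minimum at the reactant end of the path. Between the two minima the calculation finds a reaction energy of 3.0 kcal/mol in electronic energy between the minima at the two ends of the path at B3LYP-D3(BJ)/def2-SVP in the gas phase. The climb to the saddle point is a barrier in electronic energy above the minimum at the reactant end of the path at B3LYP-D3(BJ)/def2-SVP in the gas phase that comes to 76.8 kcal/mol. Here the blind forecast of 60.0 kcal/mol for the barrier in electronic energy above the minimum at the reactant end of the path at B3LYP-D3(BJ)/def2-SVP in the gas phase was 16.8 kcal/mol too low.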